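`CC(C)(C)[C@@:3]1(C)[CH:1]=[CH:8][CH2:4][S:6]1(=O)=O>>CC(C)(C)/[C:3](C)=[CH:1]/[CH:8]=[CH2:4].O=[S:6]=O`

`COc1ccc([C@:3]2(C)[CH:1]=[CH:8][CH2:4][S:6]2(=O)=O)cc1>>COc1ccc(/[C:3](C)=[CH:1]/[CH:8]=[CH2:4])cc1.O=[S:6]=O`

As drawn, from left to right, either reaction is a cheletropic loss of sulfur dioxide from a 3-sulfolene to a diene.

What stays the same in the tert-butyl member and the 4-methoxyphenyl member is the ring and the bond changes in it. Each starting material is a five-membered cyclic sulfone. Going round the ring, S6 carries its two oxygens and is bonded to C3 and C4. C4 is a methylene carbon bonded to C8. C8 and C1 are the two alkene carbons, each with one hydrogen, and C1 is bonded to C3. C3 is a quaternary carbon: it holds S6, C1, a methyl group and one further group.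

In both reactions two bonds break, C3-S6 and C4-S6, and no new bond joins atoms that were apart. Along the carbon chain, C3-C1 rises to a double bond, C8-C4 rises to a double bond, and C1-C8 drops to a single bond.

The one group that changes is that further group on C3. In the tert-butyl member it is a tert-butyl group, attached through its central carbon. In the 4-methoxyphenyl member it is a benzene ring attached directly to C3, with a methoxy group para to that link. Either way the group sits directly on C3, an atom that loses its bond to S6, and it stays there in the diene, beside the methyl group. Each member gives sulfur dioxide and a diene with a methylene end at C4.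

Both members' barriers are counted from the reactant at its lowest located minimum; two barriers that lie 1.0 kcal/mol or less apart count as too close to call; every barrier below is an electronic energy in the gas phase; the geometries come from B3LYP-D3(BJ)/def2-SVP for both levels.

At M06-2X/def2-TZVP the calculation gives 30.9 kcal/mol for the tert-butyl member and 29.1 kcal/mol for the 4-methoxyphenyl member; between the two lies a gap of 1.8 kcal/mol, the 4-methoxyphenyl member being the lower.

The tert-butyl member's barrier stands at 33.1 kcal/mol and the 4-methoxyphenyl member's at 31.8 kcal/mol at ωB97M-V/def2-TZVP: the 4-methoxyphenyl member has the lower barrier, by 1.3 kcal/mol.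

Set against M06-2X/def2-TZVP, ωB97M-V/def2-TZVP moves the tert-butyl member's barrier by +2.2 kcal/mol and the 4-methoxyphenyl member's by +2.7 kcal/mol; with its sign, as the 4-methoxyphenyl member's barrier less the tert-butyl member's, the gap reads -1.8 kcal/mol and then -1.3 kcal/mol: a move of 0.5 kcal/mol.

Among 397 counted pairs that 293 reactions of the class form, the sizes of the moves have these medians: 2.1 kcal/mol for a barrier, 0.2 kcal/mol for a gap; for eight of ten gaps the move is 0.4 kcal/mol or less; 240 of the pairs have a gap that is called at M06-2X/def2-TZVP: at ωB97M-V/def2-TZVP the order is kept in 227 of these, turned round in none and too close to call in 13; the count takes in this pair too.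

Should a further pair of this class come up, the gap at M06-2X/def2-TZVP carries over to ωB97M-V/def2-TZVP as it is, within 0.4 kcal/mol in eight cases of ten; a barrier by itself moves by 2.1 kcal/mol in the median, at least twice as far as a gap (0.2 kcal/mol); these numbers are on the change of level alone, not on how true either level is.

This pair's own move of the gap, 0.5 kcal/mol, lies beyond the 0.4 kcal/mol that covers eight cases of ten; the order of the two holds, with the 4-methoxyphenyl member the lower at M06-2X/def2-TZVP as at ωB97M-V/def2-TZVP.

How often such an estimate holds was counted on some computed cases of the class; for further cases it may hold less often.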